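How high is the barrier when this azide adds across the double bond of acrylamide, and how far does that figure vary from one calculation to another?

Let us take it patiently and start with the structures: `N#CC[N:9]=[N+:7]=[N-:5].NC(=O)[CH:3]=[CH2:1]>>N#CC[N:9]1[N:7]=[N:5][C@H:3](C(N)=O)[CH2:1]1`. On the azide side, N9 carries a methylene carbon, and that carbon carries the cyano group. N9 is double-bonded to N7, which bears a formal plus charge, and N7 is double-bonded to N5, the end nitrogen, which bears a formal minus charge. On the alkene side, C3 carries the amide group and one hydrogen, and C1 is a methylene end with two hydrogens.

Now look to the right of the arrow. N9 is bonded to C1 and N5 is bonded to C3, so the nitrogen with the cyanomethyl group meets the methylene end, and the end nitrogen meets the carbon with the amide group. N9-C1 and N5-C3 are the two new bonds, and both form in the same step. N9-N7 drops to a single bond. C1-C3 drops to a single bond. N7-N5 is drawn double on both sides of the arrow, and the formal charges on N7 and N5 are absent from the product as drawn.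

Count the atoms next. The azido group brings N9, N7 and N5, the alkene brings C3 and C1, and the product as drawn holds a five-membered ring of exactly these atoms. Nothing leaves, and no hydrogen moves. The cyanomethyl group stays on N9 and the amide group stays on C3, which has four different neighbours in the product and is a stereocentre as drawn.

At the saddle point the reacting atoms form a ring of five atoms, and the amide carbonyl group is s-cis to the reacting C1-C3 double bond. The height of that saddle point is the next question.

Each number in a solvent rests on single points at the gas-phase geometries, in electronic energy at B3LYP-D3(BJ)/def2-SVP, and is set against the gas phase; the barrier is counted from the complex of the two partners; up to 0.5 kcal/mol counts as about the same.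

For this step the calculation finds a barrier of 19.4 kcal/mol in the gas phase.

For acetonitrile, the conductor-like model lowers the barrier by 0.5 kcal/mol; SMD lowers it by 1.1 kcal/mol: the first counts as about the same as in the gas phase.

For toluene, the conductor-like model lowers the barrier by 0.2 kcal/mol; SMD lowers it by 0.8 kcal/mol: the first counts as about the same as in the gas phase.

In the conductor-like model the barrier comes out about the same in acetonitrile and in toluene: 0.3 kcal/mol apart.

The cyano group is drawn the same way on both sides of the arrow.

The charges are IAO charges.

The labelled atoms are N9, N7 and N5 of the azido group and C3 and C1 of the alkene; at them N9-C1 and N5-C3 form, N9-N7 drops to a single bond, and C1-C3 drops to a single bond.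

At the transition state the labelled atoms bear 0.27 e less charge, signs aside, than at the reactant end of the path.

In every 100 steps computed alike whose labelled atoms bear over 0.10 e less charge, signs aside, at the transition state, acetonitrile in the conductor-like model lowers the barrier in 31, raises it in 33 and leaves it about the same in 36: this step belongs to the 36 with about the same barrier; in SMD acetonitrile lowers this step's barrier.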